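Two bonds have to be made in `CC(=O)O/[CH:6]=[CH:1]/[CH:3]=[CH2:8].CN(C)C(=O)[C:2]#[CH:9]>>CC(=O)O[C@H:6]1[CH:1]=[CH:3][CH2:8][C:2](C(=O)N(C)C)=[CH:9]1`: C8-C2 and C6-C9. No bond has to be broken outright. The remaining changes are changes of bond order. C1-C6 drops to a single bond, and C8-C3 drops to a single bond. C3-C1 rises to a double bond. C2-C9 goes from the triple bond of the alkyne to the double bond of the ring. The product is a ring of six carbon atoms, with the acetoxy group on C6 and the dimethylamide group on C2.

What kind of step is this? The step drawn here, read from left to right, is a Diels-Alder reaction with an alkyne as the dienophile. Turning an acyl group about its bond to the alkyne carbon can give more than one saddle point, and only one of them is given here, so its barrier is not shown to be the lowest; a check of eight reactions of amide, aldehyde, trifluoromethyl ketone and diester alkynes (b3lyp-d3bj with def2-svp, up to five starts each) found two to four, the two lowest about the same in height on six, close on two.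

Where was the saddle point found? The calculation optimised it, and the minima on both sides, at B3LYP-D3(BJ)/def2-SVP in gas phase. At that saddle point the reacting atoms form a ring of six atoms. Every other level here is a single point on those geometries. Two questions are open: how high is the barrier at each level, and how far apart do the levels put it for this one saddle point?

Throughout, energies are given in electronic energy at B3LYP-D3(BJ)/def2-SVP in the gas phase and a barrier is counted from the separated molecules, unless something else is named. How high is the barrier at the level of the geometry? The calculation finds a 13.3 kcal/mol barrier above the separated molecules, in electronic energy at B3LYP-D3(BJ)/def2-SVP in the gas phase.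

And at M06-2X/def2-TZVP? Single points on the saddle point and the minima yield an 18.6 kcal/mol barrier above the separated molecules, in electronic energy at M06-2X/def2-TZVP//B3LYP-D3(BJ)/def2-SVP in the gas phase.

And at ωB97X-D/6-311+G(d,p)? The single points there return a 19.0 kcal/mol barrier above the separated molecules, in electronic energy at ωB97X-D/6-311+G(d,p)//B3LYP-D3(BJ)/def2-SVP in the gas phase.

How much energy separates the two sides of the drawn step? The level of the geometry gives a reaction energy of -65.1 kcal/mol between the separate, relaxed molecules of the two sides, in electronic energy at B3LYP-D3(BJ)/def2-SVP in the gas phase. The next level in the same order yields a reaction energy of -61.1 kcal/mol between the separate, relaxed molecules of the two sides, in electronic energy at M06-2X/def2-TZVP//B3LYP-D3(BJ)/def2-SVP in the gas phase. The remaining level returns a reaction energy of -65.7 kcal/mol between the separate, relaxed molecules of the two sides, in electronic energy at ωB97X-D/6-311+G(d,p)//B3LYP-D3(BJ)/def2-SVP in the gas phase.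

How far does each barrier lie from the one at the level of the geometry? Taking the levels in the same order, going from B3LYP-D3(BJ)/def2-SVP to M06-2X/def2-TZVP//B3LYP-D3(BJ)/def2-SVP, in electronic energy in the gas phase, raises the barrier, counted from the separated molecules, by 5.3 kcal/mol. For the remaining level, going from B3LYP-D3(BJ)/def2-SVP to ωB97X-D/6-311+G(d,p)//B3LYP-D3(BJ)/def2-SVP, in electronic energy in the gas phase, raises the barrier, counted from the separated molecules, by 5.7 kcal/mol.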